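The methoxy member starts from `CO[C:5]1=[CH:8][C@@:9]2(C(F)(F)F)[C:11](=O)[O:1][C@@H:10]1[CH:3]=[CH:7]2`, the tert-butyl member from `CC(C)(C)[C:5]1=[CH:8][C@:9]2(C(F)(F)F)[C:11](=O)[O:1][C@H:10]1[CH:3]=[CH:7]2`. In both, C5 carries the varied group and is joined by a double bond to C8 and by a single bond to C10. C10 is a bridgehead and holds O1 of the ester group. The other bridgehead, C9, holds C11 of that ester group and the trifluoromethyl group.

What happens to these two lactones? Both lose carbon dioxide, and the methoxy case runs `CO[C:5]1=[CH:8][C@@:9]2(C(F)(F)F)[C:11](=O)[O:1][C@@H:10]1[CH:3]=[CH:7]2>>O=[C:11]=[O:1].CO[c:5]1[cH:10][cH:3][cH:7][c:9](C(F)(F)F)[cH:8]1`. C9-C11 breaks and C10-O1 breaks. The carbon ring that stays behind has six atoms. The varied group stands on the neighbour of C10, and C10 loses a bond.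

What should a group in that place do? From the structures one would expect C10 to take on partial positive character on the way to the transition state. The forecaster reasoned that the group on C5 would act mainly through its support for that electron deficiency at C10. The forecaster mistakenly held that a methoxy group should feed its lone pair through the C5-C8 double bond toward C10, though that donation in fact goes to C8. A tert-butyl group would offer no lone pair and, on that premise, should give much less of this help. The forecaster expected the methoxy member to have the lower barrier. The forecaster guessed a size for that gap as well.

For the energies, the level is ωB97M-V/def2-TZVP//B3LYP-D3(BJ)/def2-SVP in the gas phase and the energies are given in electronic energy, unless something else is named; a barrier is counted from the reactant at its lowest located minimum. The blind forecast that the methoxy member would have the lower barrier does not hold: the barrier in electronic energy above the reactant at its lowest located minimum at ωB97M-V/def2-TZVP//B3LYP-D3(BJ)/def2-SVP in the gas phase for the methoxy member, 21.9 kcal/mol, is higher than that for the tert-butyl member, 20.4 kcal/mol. On the size of the gap, the blind forecast of 1.5 kcal/mol for the gap by which the methoxy member would lie below the other, both barriers taken in electronic energy above the reactant at its lowest located minimum at ωB97M-V/def2-TZVP//B3LYP-D3(BJ)/def2-SVP in the gas phase, came out 3.0 kcal/mol too large. In the calculation, the barrier in electronic energy above the reactant at its lowest located minimum at ωB97M-V/def2-TZVP//B3LYP-D3(BJ)/def2-SVP in the gas phase of the methoxy member lies 1.5 kcal/mol above that of the tert-butyl member.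

Each transition state now comes up for inspection, beginning with the two breaking bonds. By bond order is meant the Wiberg bond order in the IAO basis, at B3LYP-D3(BJ)/def2-SVP. The bond on the neighbour of C5 is C10-O1, and its partner in the step is C9-C11. Which of them has moved on further in each member? At the transition state of the methoxy member, C10-O1 is further along than C9-C11. Then to the other member: C10-O1 is further along than C9-C11 at the transition state of the tert-butyl member.

How much of its change has each bond made, and how evenly do the two share it? The two members are about the same in the mean share of their change in bond order that the two breaking bonds have made, the share of its change in bond order that C9-C11 has made, the share of its change in bond order that C10-O1 has made and the synchronicity, all at the transition state. Where on the path does the saddle point lie? The transition state is central in both members.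

Where does the step end? The products are `O=C=O` with `COc1cccc(C(F)(F)F)c1` in one member and `CC(C)(C)c1cccc(C(F)(F)F)c1` in the other. The reaction energy in electronic energy between the separate, relaxed molecules of the two sides at ωB97M-V/def2-TZVP//B3LYP-D3(BJ)/def2-SVP in the gas phase for the methoxy member, -44.6 kcal/mol, is lower than that for the tert-butyl member, -42.8 kcal/mol.

A last look goes to the level used for the geometries. There, the barrier in electronic energy above the reactant at its lowest located minimum at B3LYP-D3(BJ)/def2-SVP in the gas phase for the methoxy member, 16.6 kcal/mol, is higher than that for the tert-butyl member, 15.3 kcal/mol.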